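The case under discussion is `CC(C)C[C:7](=[O:3])[SiH:4](C)C>>CC(C)C[C:7][O:3][SiH:4](C)C`. On the left, C7 carries an isobutyl group and Si4 and is double-bonded to O3, while Si4 bears two methyl groups and a hydrogen. On the right, the neighbours of C7 are the isobutyl group and O3, and O3 links C7 to Si4. Reading the drawing, Si4-O3 forms, Si4-C7 breaks, and C7-O3 drops to a single bond. As drawn, from left to right, this step is a 1,2-shift of silicon from carbon to oxygen in an acylsilane.

The saddle point and the minima on both sides were optimised at B3LYP-D3(BJ)/def2-SVP, and every other level discussed is a single point on those geometries. Three questions are open for this one saddle point. How high does it stand above the reactant? What energy separates reactant and product? How far do those numbers differ from one level to the next?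

As a convention, the level is B3LYP-D3(BJ)/def2-SVP in the gas phase, the energies are given in electronic energy and a barrier is counted from the reactant at its lowest located minimum, unless something else is named. The calculation finds a barrier of 37.3 kcal/mol in electronic energy above the reactant at its lowest located minimum at B3LYP-D3(BJ)/def2-SVP in the gas phase. Reactant and product are set apart by a 31.9 kcal/mol reaction energy in electronic energy between the reactant and the product, each at its lowest located minimum at B3LYP-D3(BJ)/def2-SVP in the gas phase.

The next level differs from the geometry's own in its basis set, and for this saddle point it yields a barrier of 35.1 kcal/mol in electronic energy above the reactant at its lowest located minimum at B3LYP-D3(BJ)/6-31G(d)//B3LYP-D3(BJ)/def2-SVP in the gas phase. The two minima come with a 31.6 kcal/mol reaction energy in electronic energy between the reactant and the product, each at its lowest located minimum at B3LYP-D3(BJ)/6-31G(d)//B3LYP-D3(BJ)/def2-SVP in the gas phase. With B3LYP-D3(BJ)/def2-SVP as the reference, B3LYP-D3(BJ)/6-31G(d)//B3LYP-D3(BJ)/def2-SVP gives a barrier, counted from the reactant at its lowest located minimum, that is 2.2 kcal/mol lower, in electronic energy in the gas phase.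

The same basis set serves B3LYP/6-31G(d), which carries no dispersion term. That single point returns a barrier of 32.9 kcal/mol in electronic energy above the reactant at its lowest located minimum at B3LYP/6-31G(d)//B3LYP-D3(BJ)/def2-SVP in the gas phase. For the two ends of the step it returns a 28.4 kcal/mol reaction energy in electronic energy between the reactant and the product, each at its lowest located minimum at B3LYP/6-31G(d)//B3LYP-D3(BJ)/def2-SVP in the gas phase. With B3LYP-D3(BJ)/def2-SVP as the reference, B3LYP/6-31G(d)//B3LYP-D3(BJ)/def2-SVP gives a barrier, counted from the reactant at its lowest located minimum, that is 4.4 kcal/mol lower, in electronic energy in the gas phase.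

Another functional and another basis set enter with PBE0-D3(BJ)/def2-TZVP. What height does it assign to the saddle point? The answer is a barrier of 32.8 kcal/mol in electronic energy above the reactant at its lowest located minimum at PBE0-D3(BJ)/def2-TZVP//B3LYP-D3(BJ)/def2-SVP in the gas phase. The step carries a 30.3 kcal/mol reaction energy in electronic energy between the reactant and the product, each at its lowest located minimum at PBE0-D3(BJ)/def2-TZVP//B3LYP-D3(BJ)/def2-SVP in the gas phase. With B3LYP-D3(BJ)/def2-SVP as the reference, PBE0-D3(BJ)/def2-TZVP//B3LYP-D3(BJ)/def2-SVP gives a barrier, counted from the reactant at its lowest located minimum, that is 4.5 kcal/mol lower, in electronic energy in the gas phase.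

A further functional comes with ωB97M-V/def2-TZVP, which shares that basis set. Its single point gives a barrier of 30.2 kcal/mol in electronic energy above the reactant at its lowest located minimum at ωB97M-V/def2-TZVP//B3LYP-D3(BJ)/def2-SVP in the gas phase. Reactant and product stand apart by a 25.4 kcal/mol reaction energy in electronic energy between the reactant and the product, each at its lowest located minimum at ωB97M-V/def2-TZVP//B3LYP-D3(BJ)/def2-SVP in the gas phase. With B3LYP-D3(BJ)/def2-SVP as the reference, ωB97M-V/def2-TZVP//B3LYP-D3(BJ)/def2-SVP gives a barrier, counted from the reactant at its lowest located minimum, that is 7.1 kcal/mol lower, in electronic energy in the gas phase.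

The last level brings a functional and a basis set of its own, and on the same geometries the calculation arrives at a barrier of 37.5 kcal/mol in electronic energy above the reactant at its lowest located minimum at ωB97X-D/6-311+G(d,p)//B3LYP-D3(BJ)/def2-SVP in the gas phase. The two minima come with a 32.1 kcal/mol reaction energy in electronic energy between the reactant and the product, each at its lowest located minimum at ωB97X-D/6-311+G(d,p)//B3LYP-D3(BJ)/def2-SVP in the gas phase. With B3LYP-D3(BJ)/def2-SVP as the reference, ωB97X-D/6-311+G(d,p)//B3LYP-D3(BJ)/def2-SVP moves the barrier, counted from the reactant at its lowest located minimum, by no more than 0.2 kcal/mol, in electronic energy in the gas phase: the two values count as about the same.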